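`F[B:6](F)[CH2:3]/[CH:9]=[CH:5]/Oc1ccccc1`

Boron B6 carries two fluorines and sits on the methylene carbon C3. C3 is joined to C9, and C9 is double-bonded to C5, which bears the phenoxy group through its oxygen. The step as drawn is `F[B:6](F)[CH2:3]/[CH:9]=[CH:5]/Oc1ccccc1>>F[B:6](F)[C@H:5](Oc1ccccc1)[CH:9]=[CH2:3]`. B6-C5 forms and B6-C3 breaks, while C9-C5 drops to a single bond and C3-C9 rises to a double bond. C5 ends up holding both the boron and the phenoxy group. The step drawn here, read from left to right, is a 1,3-borotropic shift of an allylboron compound.

From the structures one would expect a single compact passage, with boron bridging C3 and C5 and no intermediate plateau along the way. The forecaster reasoned that the empty orbital on boron would overlap the pi system, with the electrons of the alkene sliding over in the same motion. The forecaster expected the two boron bonds to change in concert, with neither clearly ahead and the transition state lying about midway. The forecaster judged that back-donation from the fluorines would lessen the grip of boron on the pi system and raise the barrier. It thought that the phenoxy oxygen would enrich C9, and it reasoned that C5 would then be the less nucleophilic end to reach.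

To follow the path, two conventions come in. Barriers are counted from the minimum at the reactant end of the path; unless something else is named they are given in electronic energy, in the gas phase, at B3LYP-D3(BJ)/def2-SVP. Bond orders are Wiberg bond orders in the IAO basis and charges are IAO charges.

The atoms to watch are B6, C3 and C5. 2% into the stretch of the path in which the bonds change, the electronic energy at B3LYP-D3(BJ)/def2-SVP in the gas phase stands at 12.7 kcal/mol above the minimum at the reactant end of the path; B6-C5 is 2.45 Å long (bond order 0.11), B6-C3 is 1.57 Å long (0.94).

Where does the transition state lie? The transition state comes at 57% of the stretch of the path in which the bonds change.

Look again at B6-C5 and B6-C3 at that point. 57% into the stretch of the path in which the bonds change, the electronic energy at B3LYP-D3(BJ)/def2-SVP in the gas phase stands at 34.2 kcal/mol above the minimum at the reactant end of the path; B6-C5 is 1.79 Å long (bond order 0.56), B6-C3 is 1.88 Å long (0.50).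

The point at 57% of that stretch is not the path's end: its energy stands 27.9 kcal/mol above the minimum at the product end of the path. The calculation arrives at a reaction energy in electronic energy between the minima at the two ends of the path at B3LYP-D3(BJ)/def2-SVP in the gas phase that comes to 6.3 kcal/mol.

How high is the barrier? The calculation shows a barrier of 34.1 kcal/mol in electronic energy above the minimum at the reactant end of the path at ωB97M-V/def2-TZVP//B3LYP-D3(BJ)/def2-SVP in the gas phase. The path itself carries a barrier of 34.2 kcal/mol in electronic energy above the minimum at the reactant end of the path at B3LYP-D3(BJ)/def2-SVP in the gas phase. The blind forecast of 18.0 kcal/mol for the barrier in electronic energy above the minimum at the reactant end of the path at B3LYP-D3(BJ)/def2-SVP in the gas phase lies 16.2 kcal/mol under the calculated value.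

As for the form of the path, the blind forecast that the path would run in one stage holds: the path has a single stage.

How far along the stretch does each bond at B6 reach its midpoint? B6-C5 is half changed at 51% of the stretch of the path in which the bonds change; B6-C3 is half changed at 57% of that stretch. The blind forecast that the two bonds would change together along the path has the numbers leaning against it: they put B6-C5 ahead, though not by enough on every measure for a firm call.

On the position of the saddle point, the blind forecast that the transition state would be central holds: judged by how far the bond changes have come at the transition state, 55% on average (under 40% early, over 60% late), the transition state is central; the per cent of the stretch says where it lies on the way, which is another measure.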